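`C=C/[CH:7]=[N+:9](\C)[CH2-:3].Cl[C:8]#[CH:6]`

Five atoms make up the ring in which the bonds change: C7, N9 and C3 of the one partner, C6 and C8 of the other. The reaction as drawn is `C=C/[CH:7]=[N+:9](\C)[CH2-:3].Cl[C:8]#[CH:6]>>C=C[C@@H:7]1[N:9](C)[CH2:3][C:8](Cl)=[CH:6]1`. The step drawn here, read from left to right, is a 1,3-dipolar cycloaddition of an azomethine ylide to an alkyne.

Take the left side atom by atom. C7 carries the vinyl group and a hydrogen and is double-bonded to N9. N9 carries the methyl group and the formal plus charge. C3 is a methylene end with the formal minus charge. In the second partner C8 carries the chlorine, C6 carries a hydrogen, and a triple bond joins the two. Two new bonds form to shut the ring, C7-C6 and C3-C8. So the carbon with the chlorine ends up bound to the methylene end, and the carbon with the hydrogen ends up bound to the carbon with the vinyl group. C7-N9 drops to a single bond, and C6-C8 is drawn double on the right. On that side N9 is neutral and sits between C7 and C3, still with its methyl group. C7 holds the vinyl group, a hydrogen, N9 and C6. The formal charges of the left side are gone.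

To put numbers on the path, two conventions are needed. The level is B3LYP-D3(BJ)/def2-SVP in the gas phase, the energies are given in electronic energy and a barrier is counted from the complex of the two partners, unless something else is named. By bond order is meant the Wiberg bond order in the IAO basis.

How high is the climb from the complex of the two partners? In the calculation the climb comes out as a barrier of 3.2 kcal/mol above the complex of the two partners, in electronic energy at B3LYP-D3(BJ)/def2-SVP in the gas phase. Beside it stands a barrier of 4.1 kcal/mol above the complex of the two partners, in electronic energy at ωB97M-V/def2-TZVP//B3LYP-D3(BJ)/def2-SVP in the gas phase.

Where on the path does the top of that climb stand? The transition state lies at 19% of the stretch of the path in which the bonds change. How far have the two forming bonds come there? Early or late is judged here by the bond orders: on average the two forming bonds have come 16% of their way at the transition state (early under 40%, late over 60%), which makes it early; the place on the way, in per cent of the stretch, is a second measure. Along the path the bonds change in one stage.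

The atoms to watch are C7 with C6, and C3 with C8. At 19% of the stretch of the path in which the bonds change, the electronic energy at B3LYP-D3(BJ)/def2-SVP in the gas phase is 3.2 kcal/mol above the complex of the two partners, with C7-C6 at 2.62 Å (bond order 0.15), C3-C8 at 2.45 Å (0.19).

Then come the same two pairs once more, C7 with C6 and C3 with C8. At 51% of that stretch the energy is -13.0 kcal/mol, with C7-C6 at 2.33 Å (bond order 0.47), C3-C8 at 1.94 Å (0.69).

From the point at 51% of that stretch the energy has 64.9 kcal/mol yet to fall to the minimum at the product end of the path. Over the step as drawn the calculation gives a reaction energy of -77.9 kcal/mol between the minima at the two ends of the path, in electronic energy at B3LYP-D3(BJ)/def2-SVP in the gas phase.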